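`Br[C:1]([CH:7]=[CH2:2])=[CH2:9].O=[N+]([O-])/[CH:6]=[CH:4]/C(F)(F)F`

We start with what is drawn on the board. On the diene, bromine sits on C1, an inner carbon bonded to the methylene end C9 and to C7, and C7 carries the other methylene end, C2. On the two-carbon partner, a nitro group sits on C6 and a trifluoromethyl group sits on C4. We write the step out in full: `Br[C:1]([CH:7]=[CH2:2])=[CH2:9].O=[N+]([O-])/[CH:6]=[CH:4]/C(F)(F)F>>O=[N+]([O-])[C@H:6]1[CH2:9][C:1](Br)=[CH:7][CH2:2][C@@H:4]1C(F)(F)F`.

The step drawn here, read from left to right, is a Diels-Alder reaction.

Two bonds form, C2-C4 and C9-C6, and a ring of six atoms closes. C7-C1 rises to a double bond, while C2-C7, C1-C9 and C4-C6 each drop to a single bond. We follow the exo path.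

What would we say with only these structures in hand? The forecaster reasoned that the nitro and trifluoromethyl groups make the two-carbon partner electron-poor and quite reactive. It reasoned that pairing C6 with C9 is the less favourable orientation, so the barrier should be nudged up. The forced trans arrangement of the two groups should push the same way. The forecaster reasoned that two pi bonds are traded for two new single bonds, so the step should run strongly downhill.

Now we need a height, and a convention for it: the level is ωB97M-V/def2-TZVP//B3LYP-D3(BJ)/def2-SVP in the gas phase, the energies are given in electronic energy and a barrier is counted from the separated molecules, unless something else is named. The calculation places the saddle point at a 12.7 kcal/mol barrier at ωB97M-V/def2-TZVP//B3LYP-D3(BJ)/def2-SVP in the gas phase, in electronic energy, above the separated molecules. On that height, the blind forecast of 14.0 kcal/mol for the barrier in electronic energy above the separated molecules at ωB97M-V/def2-TZVP//B3LYP-D3(BJ)/def2-SVP in the gas phase came out 1.3 kcal/mol too high, which counts as a hit.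

Let us walk through the kinds of energy, one line on the board for each. Next comes a 14.5 kcal/mol barrier at ωB97M-V/def2-TZVP//B3LYP-D3(BJ)/def2-SVP in the gas phase, in electronic energy with zero-point energy, above the separated molecules. Enthalpy brings a 13.7 kcal/mol barrier at ωB97M-V/def2-TZVP//B3LYP-D3(BJ)/def2-SVP in the gas phase, in enthalpy, above the separated molecules.

The free energy of activation is the gap in Gibbs free energy between the saddle point and its starting point, the quantity that sets the rate constant of the step.

We write down a 28.4 kcal/mol barrier at ωB97M-V/def2-TZVP//B3LYP-D3(BJ)/def2-SVP in the gas phase, in free energy (harmonic, 1 atm), above the separated molecules. With the low modes treated after Grimme, the board shows a 29.2 kcal/mol barrier at ωB97M-V/def2-TZVP//B3LYP-D3(BJ)/def2-SVP in the gas phase, in free energy (low modes after Grimme, 1 atm), above the separated molecules. Turning to the other standard state, we have a 26.6 kcal/mol barrier at ωB97M-V/def2-TZVP//B3LYP-D3(BJ)/def2-SVP in the gas phase, in free energy (harmonic, 1 M), above the separated molecules. The Grimme treatment at that standard state gives a 27.3 kcal/mol barrier at ωB97M-V/def2-TZVP//B3LYP-D3(BJ)/def2-SVP in the gas phase, in free energy (low modes after Grimme, 1 M), above the separated molecules.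

Now we ask where the count begins. We read a 17.2 kcal/mol barrier at ωB97M-V/def2-TZVP//B3LYP-D3(BJ)/def2-SVP in the gas phase, in electronic energy, above the complex of the two partners. The same complex also gives a 21.1 kcal/mol barrier at ωB97M-V/def2-TZVP//B3LYP-D3(BJ)/def2-SVP in the gas phase, in free energy (harmonic, 1 M), above the complex of the two partners.

Where does the step lead?

The path has a -47.1 kcal/mol reaction energy at ωB97M-V/def2-TZVP//B3LYP-D3(BJ)/def2-SVP in the gas phase, in electronic energy, between the minima at the two ends of the path.

It also has a -44.6 kcal/mol reaction energy at B3LYP-D3(BJ)/def2-SVP in the gas phase, in electronic energy, between the minima at the two ends of the path.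

The two sides show a -55.0 kcal/mol reaction energy at ωB97M-V/def2-TZVP//B3LYP-D3(BJ)/def2-SVP in the gas phase, in electronic energy, between the separate, relaxed molecules of the two sides.

The blind forecast of -36.0 kcal/mol for the reaction energy in electronic energy between the separate, relaxed molecules of the two sides at ωB97M-V/def2-TZVP//B3LYP-D3(BJ)/def2-SVP in the gas phase came out 19.0 kcal/mol too high.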